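`COCc1ccccc1-[c:7]1[n:8][n:9][n:2](C)[n:1]1`

Notes on one tetrazole, for later. C7, the one carbon of the ring, carries an aryl group: a benzene ring with a methoxymethyl group on the position next to the carbon bonded to C7. N2 carries a methyl group. N8, N9 and N1 carry no substituent. The step as drawn: `COCc1ccccc1-[c:7]1[n:8][n:9][n:2](C)[n:1]1>>COCc1ccccc1[C:7]#[N+:1][N-:2]C.[N:8]#[N:9]`. As drawn, from left to right, this step is a loss of dinitrogen from a 2,5-disubstituted tetrazole to a nitrile imine.

Going round the five-membered ring of the reactant from C7, you meet N8, N9, N2 and N1, and then you are back at C7. So N2, with its methyl group, stands between N9 and N1, and C7, with its aryl group, stands between N8 and N1. N8 and N9 are the two neighbouring ring atoms that leave, and neither bears a substituent. Two ring bonds break: C7-N8 on one side of that pair and N2-N9 on the other. This opens the ring at two places and releases N8 and N9 as one molecule of dinitrogen, with N9-N8 drawn as a triple bond.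

What stays behind is an open chain. C7-N1 is drawn as a triple bond, and C7 still holds the aryl group. N1 stays joined to N2 and bears a formal positive charge. N2 holds the methyl group and bears a formal negative charge. The two charges cancel, leaving this product neutral overall, like the reactant. The benzene ring and the methoxymethyl group are drawn the same on both sides.

Electronic energies in the gas phase, barriers from the reactant at its lowest located minimum; both levels on geometries from B3LYP-D3(BJ)/def2-SVP. This step's barrier is 45.3 kcal/mol at B3LYP/def2-SVP and 43.8 kcal/mol at B3LYP-D3(BJ)/def2-SVP: it moves by -1.5 kcal/mol. Eight of ten of the 171 steps of its class computed alike show a move between -0.6 kcal/mol and +0.2 kcal/mol, with a median of -0.1 kcal/mol: this step lies under the lower end of that span. The class's median move, -0.1 kcal/mol, is small: what counts on a next step of this class computed alike is the allowance: the barrier at B3LYP/def2-SVP with the median added came within 0.5 kcal/mol of the barrier at B3LYP-D3(BJ)/def2-SVP in eight of ten or more of these steps. For this step the sum did not come within the allowance: 45.2 kcal/mol, 1.4 kcal/mol from its barrier at B3LYP-D3(BJ)/def2-SVP; with nothing added the two barriers lie 1.5 kcal/mol apart; this step is one of the 171 steps counted.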